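`C[Se@:5](=[O:4])[C:7](C)(CCC(F)(F)F)[CH3:2]>>C[Se:5][OH:4].C[C:7](CCC(F)(F)F)=[CH2:2]`

`C[Se@:5](=[O:4])[C:7](C)(CCC1CC1)[CH3:2]>>C[Se:5][OH:4].C[C:7](CCC1CC1)=[CH2:2]`

The two reactions drawn here belong to one class: read from left to right, each is a selenoxide syn elimination.

In both the trifluoromethyl member and the cyclopropyl member, the reacting core is identical. Se5 carries a methyl group, O4 and the carbon C7. C7 has no hydrogen of its own: besides Se5 it holds a plain methyl group, the methyl carbon C2 that bears H2, and a two-carbon chain. One bond forms and two break, the same ones in both reactions: H2-O4 forms, H2-C2 breaks and C7-Se5 breaks. C2-C7 rises to a double bond, and Se5-O4 drops to a single bond.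

The one difference is the group on the free end of the chain. The trifluoromethyl member ends in a trifluoromethyl group; the cyclopropyl member ends in a cyclopropyl group, a three-membered carbon ring joined through one of its carbons. Neither group sits on an atom that gains or loses a bond, and neither sits next to one: two methylene carbons stand between the group and C7.

Each reaction gives two molecules. One is common to both: Se5 keeps its methyl group and O4, and the former H2 now sits on O4. The other is an alkene with a methylene end at C2; C7 keeps its methyl group and the chain, with the group at its end untouched.

The level B3LYP-D3(BJ)/def2-SVP and the gas phase apply to every barrier here; two barriers that lie 1.0 kcal/mol or less apart count as too close to call; each structure is optimised at B3LYP-D3(BJ)/def2-SVP, and the harmonic frequencies are computed on it at the same level; the two barriers have the same kind of zero: the reactant at its lowest located minimum; the free energies are for 298.15 K, each molecule taken as an ideal gas at 1 atm.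

In electronic energy, the trifluoromethyl member has a barrier of 18.1 kcal/mol and the cyclopropyl member one of 16.6 kcal/mol: the two lie 1.5 kcal/mol apart, and the cyclopropyl member has the lower barrier.

The trifluoromethyl member's barrier stands at 14.0 kcal/mol and the cyclopropyl member's at 13.4 kcal/mol in free energy; the gap, 0.6 kcal/mol, is too close to call.

From electronic energy to free energy the trifluoromethyl member's barrier moves by -4.1 kcal/mol and the cyclopropyl member's by -3.2 kcal/mol; the gap, the cyclopropyl member's barrier less the trifluoromethyl member's, goes from -1.5 kcal/mol to -0.6 kcal/mol: a move of 0.9 kcal/mol.

Over 76 counted pairs, made of 74 reactions of this class, 3.9 kcal/mol is the median size of a barrier's move and 0.4 kcal/mol that of a gap's; eight of ten gaps move by 0.9 kcal/mol or less; of the 50 pairs with a called gap in electronic energy the order is the same in free energy for 40, the other way round for 1 and too close to call for 9; the class's count takes in this pair too.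

If a further pair of this class is in question, carry the gap over from electronic energy to free energy unchanged and allow 0.9 kcal/mol, which covers eight cases of ten; the barriers themselves move at least twice as far: 3.9 kcal/mol in the median against 0.4 kcal/mol; the 0.9 kcal/mol comes from the spread of the gaps' moves and says nothing of the error of the harmonic treatment.

With 0.9 kcal/mol, the move of this pair's gap lies within the allowance of 0.9 kcal/mol; and the order that is called in electronic energy cannot be called in free energy.

How often such an estimate holds was counted on some computed cases of the class; for further cases it may hold less often.

On the same geometries the more reliable ωB97M-V/def2-TZVP gives electronic barriers of 25.7 kcal/mol for the trifluoromethyl member and 24.7 kcal/mol for the cyclopropyl member.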